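Let us put both structures on the board and read them slowly. The reactant is `C[C:2](=[NH2+])[N:7]([C-:3](C)O)[CH3:8]`. N7 carries three carbon neighbours: the methyl carbon C8, the carbon C2, and the carbon C3. C2 bears a methyl group and is drawn with a double bond to a positively charged amino nitrogen. C3 is drawn with a negative formal charge and holds a methyl group and a hydroxyl group. The two formal charges sit on either side of N7, in one molecule.

Now the product, `C[C:2](N)(/[N:7]=[C:3](/C)O)[CH3:8]`. The methyl carbon C8 has left N7 and stands on C2. In our bookkeeping, C8-N7 breaks and C2-C8 forms. C2 and N7 are bonded to each other throughout, so the methyl group moves from one atom to its direct neighbour. C2 now has four single bonds, to two methyl groups, an uncharged amino group and N7. C3-N7 rises to a double bond, and the formal charges are gone from the drawing.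

What we want to know is how high the saddle point for this methyl shift lies, and what that height looks like when the energy is evaluated in other ways. The saddle point and the minima on both sides were optimised at B3LYP-D3(BJ)/def2-SVP; every other level is a single point on those structures. A word on conventions: unless something else is named, an energy here is an electronic energy at B3LYP-D3(BJ)/def2-SVP in the gas phase, and a barrier is counted from the minimum at the reactant end of the path.

For the climb at the geometry's own level we get a barrier in electronic energy above the minimum at the reactant end of the path at B3LYP-D3(BJ)/def2-SVP in the gas phase that comes to 45.9 kcal/mol. Across the whole step the calculation finds a -54.5 kcal/mol reaction energy in electronic energy between the minima at the two ends of the path at B3LYP-D3(BJ)/def2-SVP in the gas phase.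

What does the next level say of the same saddle point? There we have a barrier in electronic energy above the minimum at the reactant end of the path at M06-2X/def2-TZVP//B3LYP-D3(BJ)/def2-SVP in the gas phase that comes to 46.9 kcal/mol. Set against the starting value, going from B3LYP-D3(BJ)/def2-SVP to M06-2X/def2-TZVP//B3LYP-D3(BJ)/def2-SVP, in electronic energy in the gas phase, moves the barrier, counted from the minimum at the reactant end of the path, by 1.0 kcal/mol, which counts as about the same. Between the ends of the path this evaluation yields a -58.9 kcal/mol reaction energy in electronic energy between the minima at the two ends of the path at M06-2X/def2-TZVP//B3LYP-D3(BJ)/def2-SVP in the gas phase.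

And the third level? For the barrier it returns a barrier in electronic energy above the minimum at the reactant end of the path at ωB97M-V/def2-TZVP//B3LYP-D3(BJ)/def2-SVP in the gas phase that comes to 45.9 kcal/mol. For the step as a whole it has a -61.3 kcal/mol reaction energy in electronic energy between the minima at the two ends of the path at ωB97M-V/def2-TZVP//B3LYP-D3(BJ)/def2-SVP in the gas phase. As for the barrier's shift, going from B3LYP-D3(BJ)/def2-SVP to ωB97M-V/def2-TZVP//B3LYP-D3(BJ)/def2-SVP, in electronic energy in the gas phase, moves the barrier, counted from the minimum at the reactant end of the path, by 0.1 kcal/mol, which counts as about the same.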